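Two neutral molecules stand on the left of `C=C(C)[C:11]([OH:8])=[CH2:4].[CH3:1][CH2:2][OH:5]>>[CH2:1]=[CH2:2].C=C(C)[C:11](=[O:8])[CH3:4].[OH2:5]`. In the first partner, `C=C(C)[C:11](=[CH2:4])[OH:8]`, the carbon C11 bears three groups: the hydroxyl group O8-H8, the methylene end C4 joined to it by a double bond, and a carbon that carries a methyl group and a second methylene end. In the second partner, `[CH3:1][CH2:2][OH:5]`, C2 bears the hydroxyl oxygen O5, and the neighbouring C1 is a methyl carbon that holds H1.

On the right stand `[CH2:1]=[CH2:2]`, `C=C(C)[C:11]([CH3:4])=[O:8]` and `[OH2:5]`. The alkene is made of C1 and C2. In the ketone, C11 carries O8 as its carbonyl oxygen, and C4 is now a methyl carbon that holds the former H1. The water holds O5 and H8.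

Which bonds have to change? Two bonds form: H1-C4 and O5-H8. Three break: C1-H1, C2-O5 and O8-H8. Alongside these, C2-C1 rises to a double bond, C11-O8 rises to a double bond, and C11-C4 drops to a single bond. H8 passes from O8 to O5, and H1 passes from C1 to C4. The atoms H1, C1, C2, O5, H8, O8, C11 and C4 form a ring of eight atoms at the transition state.

How high should such a step be? The forecaster reasoned that breaking a carbon-hydrogen bond and a carbon-oxygen bond in one act should cost more than a simple proton shuttle. The forecaster judged the enol a weak proton source for this job. The cost should still stay under that of an unassisted alcohol elimination.

In what sequence should the bonds move? The forecaster argued that O5 had to take up its proton before water could leave. The forecaster assumed that water had to leave before H1 could shift. The forecaster concluded that O8-H8 would change before C1-H1.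

Where should the saddle point sit, and how many stages should the path have? The forecaster pictured a central transition state. The forecaster expected two stages: the proton transfer between the oxygens with the cleavage of C2-O5 would come first, and the carbon-to-carbon transfer of H1 would finish the ketone and the alkene.

Now to the path itself. Barriers are counted from the complex of the two partners; unless something else is named they are given in electronic energy, in the gas phase, at B3LYP-D3(BJ)/def2-SVP. Throughout, by bond order is meant the Wiberg bond order in the IAO basis.

On the way up, what lies between O8 and O5, and what between C1 and C4? At 25% of the stretch of the path in which the bonds change the electronic energy at B3LYP-D3(BJ)/def2-SVP in the gas phase is 37.3 kcal/mol above the complex of the two partners, with H1-C4 at 1.76 Å (bond order 0.10), O5-H8 at 1.42 Å (0.24), C1-H1 at 1.11 Å (0.82), C2-O5 at 1.79 Å (0.78), O8-H8 at 1.04 Å (0.63).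

Where on this path does the top of the climb come? The transition state lies at 40% of the stretch of the path in which the bonds change. The climb to that saddle point comes out as a barrier of 53.5 kcal/mol in electronic energy above the complex of the two partners at B3LYP-D3(BJ)/def2-SVP in the gas phase. Beside it stands a barrier of 61.5 kcal/mol in electronic energy above the complex of the two partners at ωB97M-V/def2-TZVP//B3LYP-D3(BJ)/def2-SVP in the gas phase. The blind forecast of 50.0 kcal/mol for the barrier in electronic energy above the complex of the two partners at B3LYP-D3(BJ)/def2-SVP in the gas phase lies 3.5 kcal/mol under the calculated value.

Its place on the path is the next matter. The blind forecast that the transition state would be central holds: judged by how far the bond changes have come, the transition state is central.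

What of the sequence? The forecast that O8-H8 would change before C1-H1 along the path has the numbers leaning in its favour: they put O8-H8 ahead, though not by enough on every measure for a firm call. O8-H8 is half changed at 33% of the stretch of the path in which the bonds change, and C1-H1 is half changed at 41% of that stretch. At the transition state, O8-H8 is further along than C1-H1.

Which bonds travel as pairs? Along the path O5-H8 and O8-H8 change together. Along the path C1-H1 and H1-C4 change together. The shape of the whole path comes with these pairs. The blind forecast that the path would run in two stages does not hold: along the path the bonds change in one stage.

On the far side of the saddle point, how wide are the gaps at C1-H1, C2-O5 and O8-H8? At 99% of the stretch of the path in which the bonds change the electronic energy at B3LYP-D3(BJ)/def2-SVP in the gas phase is 14.7 kcal/mol above the complex of the two partners, with H1-C4 at 1.10 Å (bond order 0.90), O5-H8 at 0.98 Å (0.77), C1-H1 at 2.14 Å (0.03), C2-O5 at 2.51 Å (0.04), O8-H8 at 1.70 Å (0.11). At 99% of that stretch the path is not yet at its end: the energy there lies 10.4 kcal/mol above the minimum at the product end of the path. The calculation gives a 4.3 kcal/mol reaction energy in electronic energy between the minima at the two ends of the path at B3LYP-D3(BJ)/def2-SVP in the gas phase.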